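Which bonds have to be made and broken in `CCC[C:1]#[N+:6][N-:8][C:3](c1ccccc1)=[O:7]>>CCC[c:1]1[n:6][n:8][c:3](-c2ccccc2)[o:7]1`?

Of bonds to make and break, the step has one: C1-O7, which forms. As drawn, from left to right, this step is a ring closure of an N-acyl nitrile imine to a 1,3,4-oxadiazole.

On the left stands an open chain with formal charges on two neighbouring nitrogens: N6 is positive and N8 is negative. C1 carries a propyl group and is joined to N6 by a triple bond. N8 is joined by a single bond to C3, the carbonyl carbon, which also carries a phenyl group and holds O7 by a double bond. O7 is the terminal oxygen of this chain and has no bond to C1 on this side.

On the right stands a neutral molecule built around a five-membered ring. Its one oxygen, O7, is bonded to both C1 and C3, and its two nitrogens, N6 and N8, are neighbours. No bond between the labelled atoms is gone on the right. Written with localised bonds, the ring shows three further changes. C3-O7 drops to a single bond. N8-C3 rises to a double bond. C1-N6, triple on the left, is a double bond on the right.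

One set of geometries, optimised at B3LYP-D3(BJ)/def2-SVP, serves both levels; reaction energies are differences between the reactant and the product, each at its lowest located minimum; all energies are electronic energies in the gas phase. This step's reaction energy is -30.0 kcal/mol at B3LYP-D3(BJ)/def2-SVP and -30.4 kcal/mol at B3LYP-D3(BJ)/def2-TZVP; the shift is -0.4 kcal/mol. For this class (134 counted steps), the median shift is +0.9 kcal/mol and eight of ten fall between +0.1 kcal/mol and +1.4 kcal/mol; this step, one of those counted, lies under that span. With a further step of this class in hand, the reaction energy at B3LYP-D3(BJ)/def2-TZVP is estimated as the one at B3LYP-D3(BJ)/def2-SVP plus 0.9 kcal/mol, usually to within 0.8 kcal/mol, that span's farthest reach from its median; what the margin covers is the shift's spread among the counted steps, not the error of either level. Worked on this step, -30.0 kcal/mol plus 0.9 kcal/mol makes -29.1 kcal/mol, against -30.4 kcal/mol at B3LYP-D3(BJ)/def2-TZVP; 1.3 kcal/mol apart, outside the margin.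

How often such an estimate holds was counted on some computed cases of the class; for further cases it may hold less often.

On the same geometries the more reliable ωB97M-V/def2-TZVP gives this step a reaction energy of -38.7 kcal/mol.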